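The bonds to be made and broken stand in `C[C:1](=[C:6]=O)[CH:5]=[C:4](C)C>>C[C:1]1=[CH:5][C:4](C)(C)[C:6]1=O`, where the labels mark the four reacting carbons. In this step a carbon-carbon bond forms, a carbon-carbon single bond becomes a double bond and two carbon-carbon double bonds become single bonds; the steps of its class, steps that start from one molecule, taken from a public data set and computed anew, all share this pattern of bonds between the same elements. In the steps of one class the same bonds change and the same ones share an atom; the members have at most 10 non-hydrogen atoms. The reactant is an open-chain ketene with seven carbon atoms and one oxygen atom. C6 is the ketene carbon: it carries the oxygen by a double bond and is joined by another double bond to C1. C1 bears a methyl group and is linked by a single bond to C5. C5 carries one hydrogen and is joined by a double bond to C4, the end of the chain, which bears two methyl groups. C6 and C4 are the atoms that must meet, and they stand at the two ends of the four-carbon chain C6, C1, C5, C4. The new bond is C4-C6. C1-C6 drops to a single bond, C1-C5 rises to a double bond and C4-C5 drops to a single bond. At the saddle point the reacting atoms form a ring of four atoms. The product is a cyclobutenone: its four-membered ring holds the new C4-C6 bond and the C1-C5 double bond, C4 is now a quaternary carbon with its two methyl groups, and C6 is a ketone carbon with its oxygen. Both barriers are electronic energies in the gas phase, counted from the minimum at the reactant end of the path, on geometries from B3LYP-D3(BJ)/def2-SVP. At M06-2X/def2-TZVP this step's barrier is 32.3 kcal/mol, at ωB97M-V/def2-TZVP 30.5 kcal/mol: a move by -1.8 kcal/mol. In its class, 388 steps computed alike, the same change comes to -1.5 kcal/mol in the median and to between -1.9 kcal/mol and -1.1 kcal/mol in eight of ten: this step lies inside that span. What carries over to a next step computed alike is the barrier at M06-2X/def2-TZVP plus the class's median, with an allowance of 0.4 kcal/mol, as an estimate of the barrier at ωB97M-V/def2-TZVP: the sum lay that near in eight of ten or more of the steps counted. If nothing is added, this step's barrier at M06-2X/def2-TZVP is 1.8 kcal/mol off the one at ωB97M-V/def2-TZVP; the sum with the median, 30.8 kcal/mol, is 0.3 kcal/mol off, within the allowance. The 388 steps counted include this step.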